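Bonds to make, bonds to break: you read them from the labels in `C=[CH:1][N:5](C)[CH:4](O)[OH:6]>>C/[N:5]=[CH:4]/O.C=[CH:1][OH:6]`. In this step, as in every member of its class, a carbon-oxygen bond forms, a carbon-nitrogen bond breaks, a carbon-oxygen bond breaks and a carbon-nitrogen single bond becomes a double bond; the members are steps that start from one molecule, all from two public data sets and recomputed here. In the steps of one class the same bonds change and the same ones share an atom; the members have at most 10 non-hydrogen atoms.

What do you have at the start? One molecule, and the atom to begin with is N5. N5 bears three carbon groups: a methyl group, a vinyl group attached through C1, and C4. What sits on C1? One hydrogen, and a double bond to a methylene end. And on C4? One hydrogen and two hydroxyl groups, and the oxygen of one of these hydroxyl groups is O6.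

Now take the labels one by one. Which bond forms? C1-O6 forms, between the vinyl carbon and the hydroxyl oxygen. Which bonds are lost? N5-C1 breaks, and C4-O6 breaks. What happens between the two atoms left over? C4-N5 rises to a double bond. How many atoms do these changes involve? Four: at the saddle point the reacting atoms form a ring of four atoms, C1, N5, C4 and O6.

What stands on the right of the arrow? Two molecules from one. In the first, N5 and C4 share the new double bond; N5 now bears its methyl group and C4 bears one hydroxyl group and one hydrogen. The second is vinyl alcohol, in which C1 now bears O6 as its hydroxyl group.

In this class one molecule passes through the saddle point; its barriers here are measured from the minimum at the reactant end of the path, at B3LYP-D3(BJ)/def2-SVP, on that level's own geometries and harmonic frequencies, the gas ideal at 1 atm, 298.15 K. Zero-point energy, thermal enthalpy and entropy all change on the way up; the first two changes, and minus the temperature times the third, make the electronic barrier a free energy of activation. In free energy the barrier of this step reads 74.8 kcal/mol, in electronic energy 78.5 kcal/mol: they differ by the correction, -3.7 kcal/mol. Taken alone the entropy term amounts to -0.3 kcal/mol; with one molecule, translation is kept and rotation nearly so, and what changes is vibration. In the 134 steps counted for this class the median correction is -2.9 kcal/mol, four in five from -4.4 kcal/mol to -1.5 kcal/mol; this step's correction lies inside that range. The rule to carry over: electronic barrier less 2.9 kcal/mol gives the barrier in free energy, within 1.5 kcal/mol for at least four in five counted steps. For this step the median correction gives 75.6 kcal/mol, the computed barrier 74.8 kcal/mol: a gap of 0.8 kcal/mol, inside the margin.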